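`Fc1ccc([C:3]#[N+:2][O-:9])cc1.COC[C:8]#[CH:1]>>COC[c:8]1[c:3](-c2ccc(F)cc2)[n:2][o:9][cH:1]1`

`Fc1ccc([C:3]#[N+:2][O-:9])cc1.C[C:8]#[CH:1]>>C[c:8]1[c:3](-c2ccc(F)cc2)[n:2][o:9][cH:1]1`

One class holds both reactions shown: taken from left to right as drawn, either one is a 1,3-dipolar cycloaddition of a nitrile oxide to an alkyne.

One group separates the two reactions: the methoxymethyl member carries a methoxymethyl group on C8, where the methyl member carries a methyl group. On the left-hand side of each reaction stand two molecules. One is the nitrile oxide, with C3 triply bonded to N2, N2 bonded to O9, a positive charge on N2, a negative charge on O9, and a fluorophenyl ring on C3. The other is a terminal alkyne, with C8 triply bonded to C1 and a hydrogen on C1. On the right-hand side stands one molecule, a five-membered ring that runs from O9 to C1, C8, C3, N2 and back to O9. The new bonds, present on the right and absent on the left, are C3-C8 and O9-C1. Gone from the right-hand side are the triple bonds between C3 and N2 and between C8 and C1, whose atoms are joined there by ring bonds, and the formal charges on N2 and O9. The changed group is bonded directly to C8 on both sides: on the left to an alkyne carbon, on the right to a ring carbon with C3 and C1 as its neighbours. In the methoxymethyl member, a methylene carbon stands between C8 and the oxygen of the group.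

Lower means further towards the negative; at 1.0 kcal/mol or less apart, two reaction energies are too close to call; neither the level nor the medium changes: each number is a reaction energy at B3LYP-D3(BJ)/def2-SVP in the gas phase; the structures of reactants and products were optimised once, at B3LYP-D3(BJ)/def2-SVP, and their harmonic frequencies come from that level too; a reaction energy is, for both members, the difference between the separate, relaxed molecules of the two sides, left-hand side subtracted from right-hand side; free energy is meant at 298.15 K, with each molecule as an ideal gas at 1 atm; both reactions join two molecules into one; the entropy lost with the free motion of two molecules enters only the free energy, with a plus sign.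

In electronic energy the reaction energy of the methoxymethyl member is -83.3 kcal/mol and that of the methyl member -78.0 kcal/mol; the methoxymethyl member's reaction energy is the lower of the two, by 5.3 kcal/mol.

Taken in free energy, the reaction energy is -64.5 kcal/mol in the methoxymethyl member's case and -60.6 kcal/mol in the methyl member's; the two differ by 3.9 kcal/mol, with the methoxymethyl member the lower.

Subtracting the methoxymethyl member's reaction energy from the methyl member's gives the energy of a formal exchange: the methyl member's reaction forwards, the methoxymethyl member's backwards.

As the kind of energy changes, the methoxymethyl member's reaction energy shifts by +18.8 kcal/mol, the methyl member's by +17.4 kcal/mol; that takes the difference from +5.3 kcal/mol to +3.9 kcal/mol: a change of 1.4 kcal/mol.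

For 245 counted pairs from 172 reactions of the class, one reaction energy shifts by 17.8 kcal/mol and a pair's difference by 0.7 kcal/mol (median sizes); in eight pairs out of ten the difference changes by 1.3 kcal/mol at most; 156 pairs can be ranked in electronic energy, and in free energy the ranking is unchanged in 143, reversed in none and lost, as too close, in 13; this pair is one of the pairs counted for the class.

On a further pair from this class, the difference in electronic energy is kept as the estimate in free energy, with 1.3 kcal/mol either way covering eight cases out of ten; the ranking is kept in 143 of 156 ranked pairs; for a single reaction energy the median shift is 17.8 kcal/mol: at least twice a difference's 0.7 kcal/mol; the accuracy of the harmonic treatment is not what these counts test.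

For this pair the rule is off by 1.4 kcal/mol, a miss outside the 1.3 kcal/mol that covers eight pairs in ten; and the methoxymethyl member keeps the lower reaction energy from electronic energy to free energy.

How often such an estimate holds was counted on some computed cases of the class; for further cases it may hold less often.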